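Which groups sit on or next to the reacting atoms? In `Br[c:3]1[cH:8][cH:6]o[cH:1]1` the ring oxygen joins C1 and C6, and bromine stands on C3, next to C1. In `CNC(=O)[CH:4]=[CH2:2]` C4 carries the methylamide carbonyl, while C2 is a bare methylene end.

Which bonds must change? C6-C4 forms and C1-C2 forms. C8-C3 rises to a double bond, while C2-C4, C1-C3 and C6-C8 drop to single bonds. The product `CNC(=O)[C@H:4]1[C@@H:6]2O[C@@H:1]([C:3](Br)=[CH:8]2)[CH2:2]1` is an oxygen-bridged bicycle, reached through an endo transition state whose reacting atoms form a ring of six, with the amide carbonyl turned s-cis to the reacting C2-C4 double bond.

How high should the climb be? The forecaster reasoned that the furan would be a reluctant four-carbon partner, since it should give up the stabilization of its ring. It thought that the amide carbonyl would ease the approach somewhat, and that the bromine would dampen the ring's reactivity slightly. For the same reason the forecaster expected a release of energy cut back by the sacrificed ring stabilization.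

What convention applies? For the energies, what follows is electronic energy at ωB97M-V/def2-TZVP on geometries from B3LYP-D3(BJ)/def2-SVP in the gas phase wherever nothing else is named, with each barrier counted from the separated molecules. The saddle point then stands at a barrier of 17.1 kcal/mol in electronic energy above the separated molecules at ωB97M-V/def2-TZVP//B3LYP-D3(BJ)/def2-SVP in the gas phase. On this height, the blind forecast of 21.5 kcal/mol for the barrier in electronic energy above the separated molecules at ωB97M-V/def2-TZVP//B3LYP-D3(BJ)/def2-SVP in the gas phase was 4.4 kcal/mol too high. The blind forecast of -13.0 kcal/mol for the reaction energy in electronic energy between the separate, relaxed molecules of the two sides at ωB97M-V/def2-TZVP//B3LYP-D3(BJ)/def2-SVP in the gas phase was 4.2 kcal/mol too high.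

What does the kind of energy do to the number? With vibrations included, going from electronic energy to electronic energy with zero-point energy at B3LYP-D3(BJ)/def2-SVP in the gas phase raises the barrier, counted from the separated molecules, by 1.4 kcal/mol. Next, going from electronic energy to enthalpy at B3LYP-D3(BJ)/def2-SVP in the gas phase moves the barrier, counted from the separated molecules, by 0.7 kcal/mol, which counts as about the same. For the free energy, going from electronic energy to free energy (harmonic, 1 atm) at B3LYP-D3(BJ)/def2-SVP in the gas phase raises the barrier, counted from the separated molecules, by 14.5 kcal/mol.

What is the treatment of low modes after Grimme? Each vibration's entropy is placed between that of a harmonic oscillator and that of a free rotor, closer to the rotor the softer the vibration, while zero-point energy and enthalpy stay harmonic. With it, going from electronic energy to free energy (low modes after Grimme, 1 atm) at B3LYP-D3(BJ)/def2-SVP in the gas phase raises the barrier, counted from the separated molecules, by 15.2 kcal/mol.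

What of the standard state? The calculation arrives at a barrier of 29.7 kcal/mol in free energy (harmonic, 1 M) above the separated molecules at ωB97M-V/def2-TZVP//B3LYP-D3(BJ)/def2-SVP in the gas phase.

From where is the count taken? The two partners can meet in a complex, and from there the same saddle point shows a barrier of 21.5 kcal/mol in electronic energy above the complex of the two partners at ωB97M-V/def2-TZVP//B3LYP-D3(BJ)/def2-SVP in the gas phase.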